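`CCC(=O)[N:9]=[S@:1](C)[C:4](C)(C)[CH3:6]`

Start with what is drawn. S1 bears a methyl group, a tert-butyl group through C4, and a double bond to N9. N9 bears an acyl group, so a carbonyl sits right next to it. C4 carries two further methyl groups beside C6, has no hydrogen of its own, and C6 is itself a methyl carbon with H6 on it.

The reaction as drawn is `CCC(=O)[N:9]=[S@:1](C)[C:4](C)(C)[CH3:6]>>CCC(=O)[NH:9][S:1]C.C[C:4](C)=[CH2:6]`. As drawn, from left to right, this step is a syn elimination of a sulfilimine over five centres, the nitrogen taking the beta hydrogen, giving an alkene and a sulfenamide. H6-N9 forms; H6-C6 and C4-S1 break; C6-C4 rises to a double bond; S1-N9 drops to a single bond. The sulfur ends up with only its methyl group and N9, N9 ends up with the former H6 and the acyl group, and C4 leaves with its three carbons as the alkene.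

From these structures one would expect a single stage, with one transition state and no intermediate on the way. The forecaster reasoned that the tertiary C4 would take on partial positive charge as C4-S1 stretched. The forecaster argued that the acyl group should make N9 a weaker base and that the sulfur fragment should leave easily. The forecaster concluded that C4-S1 should change before H6-C6. The forecaster pictured a central transition state, with H6 partly across and the alkene partly formed. The barrier should come down with the tertiary carbon and the good sulfur leaving group, and it should go up a little with the weaker base on N9.

Now the calculation. Unless something else is named, barriers are counted from the minimum at the reactant end of the path and given in electronic energy, in the gas phase, at B3LYP-D3(BJ)/def2-SVP. The bond orders are of Wiberg's kind, in the IAO basis. Watch H6 and C4-S1: 1% of the way along the stretch of the path in which the bonds change, the electronic energy at B3LYP-D3(BJ)/def2-SVP in the gas phase lies 9.9 kcal/mol above the minimum at the reactant end of the path; H6-N9 measures 2.08 Å (bond order 0.04), H6-C6 measures 1.10 Å (0.91), C4-S1 measures 1.97 Å (0.81).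

Where does the transition state lie? The transition state is reached at 64% of the stretch of the path in which the bonds change. The blind forecast that the transition state would be central holds: the three forming and breaking bonds have made 44% of their change in bond order at the transition state, on average: by that measure (under 40% early, over 60% late) it is central; where it lies on the way, in per cent of the stretch, is another measure. Look again at H6 and C4-S1: 64% of the way along the stretch of the path in which the bonds change, the electronic energy at B3LYP-D3(BJ)/def2-SVP in the gas phase lies 20.6 kcal/mol above the minimum at the reactant end of the path; H6-N9 measures 1.46 Å (bond order 0.33), H6-C6 measures 1.26 Å (0.57), C4-S1 measures 2.49 Å (0.39). At 64% of that stretch the path is not yet at its end: the energy there lies 32.3 kcal/mol above the minimum at the product end of the path. The calculation puts down a reaction energy that comes to -11.7 kcal/mol in electronic energy between the minima at the two ends of the path at B3LYP-D3(BJ)/def2-SVP in the gas phase.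

How high is the climb? The calculation gives a barrier of 32.5 kcal/mol in electronic energy above the minimum at the reactant end of the path at ωB97M-V/def2-TZVP//B3LYP-D3(BJ)/def2-SVP in the gas phase. Beside it, the path's own figure is a barrier of 20.6 kcal/mol in electronic energy above the minimum at the reactant end of the path at B3LYP-D3(BJ)/def2-SVP in the gas phase. The blind forecast of 27.0 kcal/mol for the barrier in electronic energy above the minimum at the reactant end of the path at B3LYP-D3(BJ)/def2-SVP in the gas phase came out 6.4 kcal/mol too high.

Do the bonds change together or one after the other? Along the path H6-C6 and H6-N9 change together. The sequence of the bonds: the blind forecast that C4-S1 would change before H6-C6 along the path has the numbers leaning its way: the bond orders at the transition state put C4-S1 ahead, though the lead is not wide enough on every measure for a firm call. On the shape of the path, the forecast that the path would run in one stage holds: the path has a single stage.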